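The bonds to be made in `C[Si](C)(C)[N:8]=[N+:6]=[N-:5].CO[C:4](C)=[CH2:3]>>CO[C@:4]1(C)[N:5]=[N:6][N:8]([Si](C)(C)C)[CH2:3]1` are N8-C3 and N5-C4; N8-N6 drops to a single bond, and C3-C4 drops to a single bond. As drawn, from left to right, this step is a 1,3-dipolar cycloaddition of an azide to an alkene.

The azide, `C[Si](C)(C)[N:8]=[N+:6]=[N-:5]`, is trimethylsilyl azide, a chain of three nitrogens running N8, N6, N5. N8 is the inner end of that chain and carries the silicon atom, which bears three methyl groups. N6, in the middle, carries the formal positive charge. N5 is the terminal atom, carries the formal negative charge and has no substituent. The alkene, `[CH2:3]=[C:4](C)OC`, has two unlike ends. C3 is a methylene end with two hydrogens. C4 carries a methoxy group, attached through its oxygen, and a methyl group, and it has no hydrogen. The pairing as drawn joins the silylated nitrogen N8 to the methylene end C3 and the terminal nitrogen N5 to the substituted carbon C4.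

What is new in the product, `CO[C@@:4]1(C)[CH2:3][N:8]([Si](C)(C)C)[N:6]=[N:5]1`, is a five-membered ring of three nitrogens and two carbons, closed by N8-C3 and N5-C4. The formal charges of the azide are gone from the drawing. N8 now bears the trimethylsilyl group, N6 and C3. C3 has become a ring methylene between N8 and C4. C4 is now a stereocentre that bears the methoxy group, the methyl group, N5 and C3.

Barriers from the separated molecules, in electronic energy, in the gas phase, on geometries optimised at B3LYP-D3(BJ)/def2-SVP. This step's barrier is 31.9 kcal/mol at B3LYP/def2-SVP and 23.5 kcal/mol at B3LYP-D3(BJ)/def2-SVP: it moves by -8.4 kcal/mol. In its class, 443 steps computed alike, the same change comes to -7.8 kcal/mol in the median and to between -9.4 kcal/mol and -6.3 kcal/mol in eight of ten: this step lies inside that span. What to allow for on a next step of this class computed alike: 1.6 kcal/mol around the barrier at B3LYP/def2-SVP with the class's median added, as in eight of ten or more of these steps. On this step itself 31.9 kcal/mol with the median added gives 24.1 kcal/mol, 0.6 kcal/mol from the 23.5 kcal/mol at B3LYP-D3(BJ)/def2-SVP: within that allowance.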